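`CC[C@@H:4](CC(=O)OC)[C:8](=O)[CH:7]=[N+:1]=[N-:6]`

On the left-hand side, C8 is a ketone carbon with two carbon neighbours: C7, which carries one hydrogen and the diazo unit, and C4, a stereocentre carrying a hydrogen, an ethyl group and a methylene that leads to a methyl ester: `CC[C@@H:4](CC(=O)OC)[C:8](=O)[CH:7]=[N+:1]=[N-:6]>>CC[C@@H:4](CC(=O)OC)[CH:7]=[C:8]=O.[N:1]#[N:6]`. The step drawn here, read from left to right, is a Wolff rearrangement. The reactant is a diazo ketone. N1 is bonded to C7 and bears the formal plus charge, and N6, at the end of the unit, bears the formal minus charge. The right-hand side holds two separate molecules. One is a ketene, in which C7 carries C4 and its own hydrogen and stands double-bonded to C8, while C8 is double-bonded to its oxygen. The other is dinitrogen, made of N1 and N6, with no formal charge on either atom. One bond is new: C4-C7 forms, joining the stereocentre to the former diazo carbon. Two bonds are gone: C4-C8 breaks, which takes the chain off the ketone carbon, and C7-N1 breaks, which sets the nitrogen pair free. C8-C7 rises to a double bond. N1-N6 rises to a triple bond. Electronic energies in the gas phase are used throughout; the two levels differ in how the energy is computed, not in the structures: the geometries are those of B3LYP-D3(BJ)/def2-SVP; by reaction energy is meant the difference between the separate, relaxed molecules of the two sides. This step's reaction energy is -25.0 kcal/mol at B3LYP/def2-SVP and -20.9 kcal/mol at B3LYP-D3(BJ)/def2-SVP; that is a shift of +4.1 kcal/mol. In this class, with 110 steps counted, the shift has its median at +3.0 kcal/mol; +2.1 kcal/mol to +3.8 kcal/mol holds eight of ten; among those counted, this step lies over that span. As to a further step of the class, its reaction energy at B3LYP/def2-SVP plus 3.0 kcal/mol stands for the one at B3LYP-D3(BJ)/def2-SVP, usually to within 0.9 kcal/mol, that span's farthest reach from its median; such a margin covers the move from one level to the other and says nothing of the error left at the second. This step by the rule: -25.0 kcal/mol plus 3.0 kcal/mol comes to -22.0 kcal/mol; at B3LYP-D3(BJ)/def2-SVP the calculation gives -20.9 kcal/mol; the two values lie 1.1 kcal/mol apart, outside the margin.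

How often such an estimate holds was counted on some computed cases of the class; for further cases it may hold less often.

On the same geometries the more reliable ωB97M-V/def2-TZVP gives this step a reaction energy of -32.9 kcal/mol.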